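`COC(=O)Oc1cc(C)[n:6][c:7]([N:8]=[N+:5]=[N-:3])c1`

The ring nitrogen N6 has two neighbours in the six-membered ring: C7, which carries the azide chain through N8, and a carbon that carries a methyl group. The chain runs from N8 through N5 to the terminal N3. A methyl carbonate group sits on the ring carbon across from N6. The step as drawn is `COC(=O)Oc1cc(C)[n:6][c:7]([N:8]=[N+:5]=[N-:3])c1>>COC(=O)Oc1cc(C)[n:6]2[c:7](c1)[n:8][n:5][n:3]2`. The step drawn here, read from left to right, is an azide-tetrazole ring closure. The drawing asks for one new bond, N6-N3. The product carries a five-membered ring fused to the six-membered one.

From the structures one would expect N6 to feed its lone pair into the azide as the chain bends toward it. The forecaster reasoned that this bending would cost energy. It reasoned that the ring would also pay near the saddle point by giving up the stabilisation of the intact ring. The methyl group beside N6 should make that nitrogen a better nucleophile and should ease the closure. The return was expected to be the new ring and a sigma bond gained for a pi bond. The forecaster judged that the methyl group beside N3 would eat part of that return. The forecaster assumed that the gas phase would offer no polar stabilisation to add to it. The forecaster concluded that the closure would pass a barrier and end downhill.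

Unless something else is named, an energy here is an electronic energy at ωB97M-V/def2-TZVP on geometries from B3LYP-D3(BJ)/def2-SVP in the gas phase and a barrier is counted from the reactant at its lowest located minimum. The calculation finds a barrier of 19.6 kcal/mol at ωB97M-V/def2-TZVP//B3LYP-D3(BJ)/def2-SVP in the gas phase, in electronic energy, above the reactant at its lowest located minimum. As to the height of the climb, the blind forecast of 22.0 kcal/mol for the barrier in electronic energy above the reactant at its lowest located minimum at ωB97M-V/def2-TZVP//B3LYP-D3(BJ)/def2-SVP in the gas phase came out 2.4 kcal/mol too high.

This electronic value is the first of several for the same saddle point. With zero-point energy included, the step shows a barrier of 19.1 kcal/mol at ωB97M-V/def2-TZVP//B3LYP-D3(BJ)/def2-SVP in the gas phase, in electronic energy with zero-point energy, above the reactant at its lowest located minimum. Enthalpy comes next, with a barrier of 18.4 kcal/mol at ωB97M-V/def2-TZVP//B3LYP-D3(BJ)/def2-SVP in the gas phase, in enthalpy, above the reactant at its lowest located minimum. The harmonic free energy then gives a barrier of 19.7 kcal/mol at ωB97M-V/def2-TZVP//B3LYP-D3(BJ)/def2-SVP in the gas phase, in free energy (harmonic, 1 atm), above the reactant at its lowest located minimum.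

The treatment of low modes after Grimme places each vibration's entropy between that of a harmonic oscillator and that of a free rotor, the softer vibrations sitting closer to the rotor, while zero-point energy and enthalpy stay harmonic. This treatment gives a barrier of 19.6 kcal/mol at ωB97M-V/def2-TZVP//B3LYP-D3(BJ)/def2-SVP in the gas phase, in free energy (low modes after Grimme, 1 atm), above the reactant at its lowest located minimum. A change of standard state brings the harmonic treatment to a barrier of 19.7 kcal/mol at ωB97M-V/def2-TZVP//B3LYP-D3(BJ)/def2-SVP in the gas phase, in free energy (harmonic, 1 M), above the reactant at its lowest located minimum. The low-mode treatment at that state stands at a barrier of 19.6 kcal/mol at ωB97M-V/def2-TZVP//B3LYP-D3(BJ)/def2-SVP in the gas phase, in free energy (low modes after Grimme, 1 M), above the reactant at its lowest located minimum.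

What remains is where the step leads. The path has a -5.3 kcal/mol reaction energy at ωB97M-V/def2-TZVP//B3LYP-D3(BJ)/def2-SVP in the gas phase, in electronic energy, between the minima at the two ends of the path. The step has a -5.3 kcal/mol reaction energy at ωB97M-V/def2-TZVP//B3LYP-D3(BJ)/def2-SVP in the gas phase, in electronic energy, between the reactant and the product, each at its lowest located minimum. The geometry method gives a 0.3 kcal/mol reaction energy at B3LYP-D3(BJ)/def2-SVP in the gas phase, in electronic energy, between the minima at the two ends of the path. The blind forecast of -3.0 kcal/mol for the reaction energy in electronic energy between the reactant and the product, each at its lowest located minimum at ωB97M-V/def2-TZVP//B3LYP-D3(BJ)/def2-SVP in the gas phase came out 2.3 kcal/mol too high.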